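`CC(C)(C)[C:5]1([C:8](=O)[N:2]=[N+:7]=[N-:1])CCC1`

Which bonds are new and which are gone in the step drawn here, and what stands at its reacting atoms? C5, a member of a four-membered carbon ring, carries a tert-butyl group and the carbonyl carbon C8, and C8 is joined to the azide chain N2, N7, N1: `CC(C)(C)[C:5]1([C:8](=O)[N:2]=[N+:7]=[N-:1])CCC1>>CC(C)(C)[C:5]1([N:2]=[C:8]=O)CCC1.[N:7]#[N:1]`. As drawn, from left to right, this step is a Curtius rearrangement. The left side is one molecule, the acyl azide `CC(C)(C)[C:5]1([C:8](=O)[N:2]=[N+:7]=[N-:1])CCC1`, whose chain is drawn with a positive formal charge on N7 and a negative formal charge on N1. The right side holds two separate molecules, the isocyanate `CC(C)(C)[C:5]1([N:2]=[C:8]=O)CCC1` and dinitrogen `[N:7]#[N:1]`, and both are drawn with no formal charges. Two bonds are gone on the product side: C5-C8 breaks and N2-N7 breaks. One bond is new: C5-N2 forms, as C5 passes from C8 to N2. C8-N2, drawn as a single bond in the acyl azide, rises to a double bond in the isocyanate. N7-N1 is drawn as a double bond on the left and as a triple bond in dinitrogen. On the product side, C8 is bonded to N2 and its oxygen alone, and N2 to C5 and C8 alone. Electronic energies in the gas phase are used throughout; reaction energies are differences between the separate, relaxed molecules of the two sides; both levels are run on one set of geometries, from B3LYP-D3(BJ)/def2-SVP. For this step the calculation gives a reaction energy of -47.2 kcal/mol at B3LYP-D3(BJ)/def2-SVP and of -56.5 kcal/mol at ωB97M-V/def2-TZVP; that is a shift of -9.3 kcal/mol. Over 224 counted steps of this class, shifts run from -9.6 kcal/mol to -8.6 kcal/mol in eight cases of ten, with a median of -9.1 kcal/mol; this step is among those counted and lies inside that span. As to a further step of the class, take 9.1 kcal/mol off the value at B3LYP-D3(BJ)/def2-SVP, and the result estimates that step's reaction energy at ωB97M-V/def2-TZVP, usually to within 0.5 kcal/mol, that span's farthest reach from its median; the margin is on the shift between the two levels alone, not on how accurate either level is. This step by the rule: -47.2 kcal/mol less 9.1 kcal/mol comes to -56.3 kcal/mol; the value computed at ωB97M-V/def2-TZVP is -56.5 kcal/mol; the two values lie 0.2 kcal/mol apart, inside the margin.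

How often such an estimate holds was counted on some computed cases of the class; for further cases it may hold less often.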